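`CO[C:6](C)=[C:2]=O.FC(F)[CH:4]=[O:5]>>CO[C@@:6]1(C)[C:2](=O)[O:5][C@@H:4]1C(F)F`

`CO[C:6](C)=[C:2]=O.Fc1cc(F)cc([CH:4]=[O:5])c1>>CO[C@:6]1(C)[C:2](=O)[O:5][C@H:4]1c1cc(F)cc(F)c1`

Read from left to right, both reactions drawn here are of one class: each is a [2+2] cycloaddition of a ketene with a carbonyl compound to a beta-lactone.

The single change between the two structures is the group on C4, the carbonyl carbon of the aldehyde. The difluoromethyl member has a difluoromethyl group there, a carbon bearing two fluorines and one hydrogen. The 3,5-difluorophenyl member has a 3,5-difluorophenyl group, a benzene ring joined to C4 through one ring carbon, with fluorines on both positions meta to that carbon. Beside that group, C4 bears one hydrogen and is doubly bonded to O5. The other partner is one and the same ketene in both members: C6 carries a methoxy group and a methyl group and is doubly bonded to C2, and C2 is doubly bonded to its oxygen.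

The bond changes are the same in both members. Two bonds form: C6-C4 joins the substituted ketene carbon to the carbonyl carbon, and C2-O5 joins the central ketene carbon to the carbonyl oxygen. C6-C2 drops to a single bond, and C4-O5 drops to a single bond. The varied group stands directly on an atom of the new C6-C4 bond, and none of the group's own bonds changes.

Each product is a beta-lactone with a four-membered ring of three carbons and one oxygen. In that ring, C2 is the lactone carbonyl carbon and is bonded to O5; O5 is bonded to C4, C4 to C6, and C6 to C2. C6 keeps its methoxy and methyl groups, and C4 keeps its hydrogen and the group that tells the members apart.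

The energies at both levels rest on the geometries optimised at B3LYP-D3(BJ)/def2-SVP; every barrier below is an electronic energy in the gas phase; the two barriers have one kind of zero: the separated molecules; two barriers that lie 1.0 kcal/mol or less apart count as too close to call.

The barriers at B3LYP-D3(BJ)/def2-SVP are 8.7 kcal/mol for the difluoromethyl member and 8.7 kcal/mol for the 3,5-difluorophenyl member: the two are the same to the tenth, too close to call.

For the difluoromethyl member the barrier at ωB97M-V/def2-TZVP is 13.7 kcal/mol, for the 3,5-difluorophenyl member it is 15.0 kcal/mol, a gap of 1.3 kcal/mol with the difluoromethyl member as the lower.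

From B3LYP-D3(BJ)/def2-SVP to ωB97M-V/def2-TZVP the difluoromethyl member's barrier moves by +5.0 kcal/mol and the 3,5-difluorophenyl member's by +6.3 kcal/mol; the 3,5-difluorophenyl member's barrier less the difluoromethyl member's makes a gap of 0.0 kcal/mol before the change and of +1.3 kcal/mol after, a move of 1.3 kcal/mol.

Taking the counted pairs of the class together, 461 pairs of 357 reactions, by size, the median move is 4.7 kcal/mol for a barrier and 0.7 kcal/mol for a gap, and eight gaps of ten move by 1.5 kcal/mol or less; the order that is called at B3LYP-D3(BJ)/def2-SVP, in 338 pairs, stands at ωB97M-V/def2-TZVP in 306, is turned round in 4 and is too close to call in 28; this pair is among those counted.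

Turning to a further pair of the class, what the gap is at B3LYP-D3(BJ)/def2-SVP serves as the estimate at ωB97M-V/def2-TZVP, and 1.5 kcal/mol is what eight of ten keep within; a single barrier is another matter: its median move, 4.7 kcal/mol, is at least twice the gap's, 0.7 kcal/mol; these numbers leave aside how near either level comes to the truth.

This pair's gap moves by 1.3 kcal/mol, within the 1.5 kcal/mol that eight of ten keep; too close to call at B3LYP-D3(BJ)/def2-SVP, the pair's order is called at ωB97M-V/def2-TZVP: the difluoromethyl member has the lower barrier.

How often such an estimate holds was counted on some computed cases of the class; for further cases it may hold less often.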